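Across `c1(Cc2c3ccccc3n(c2)C)c([CH:6]=[O:4])c2ccccc2[nH]1.[OH:3][C:1](=O)[C@H]1[N:11](CCC1)/[CH:5]=[CH:8]/C>>[OH:4][C@@H:6](c1c2c([nH]c1Cc1c3ccccc3n(C)c1)cccc2)[C@@H:8](/[CH:5]=[N+:11]1/[C@H]([C:1](=O)[O-:3])CCC1)C`, two bonds have to be made, C6-C8 and O4-H3, and one has to be broken, H3-O3. What happens here is an addition of a proline enamine to an aldehyde. C6 is the aldehyde carbon of the substrate and O4 its oxygen; C8 is the enamine carbon bearing the methyl group, and C5 links C8 to the ring nitrogen N11. H3 stands on O3 of the carboxylic acid group in the reactant and on O4 in the product. C5-C8 becomes single, N11-C5 becomes a double bond, and C6-O4 becomes a single bond. As drawn, the product carries a positive formal charge on N11 and a negative one on O3. How high is the saddle point of this step? Does that height change with the kind of energy? Does it change with the zero of the count?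

For a first number, numbers mean gas-phase electronic energy, measured from the separated molecules, save where noted. The origin of both energies and geometries is the neural network potential OrbMol v2. In this convention the step shows a 2.8 kcal/mol barrier, in electronic energy, above the isolated molecules. The path was followed from a single initial conformer.

The next kind of energy on hand is free energy. The treatment of low modes after Grimme gives each vibration an entropy between that of a harmonic oscillator and that of a free rotor, closer to the rotor the softer the vibration, while zero-point energy and enthalpy stay harmonic. The barrier measured from the separated molecules grows by 16.1 kcal/mol when free energy (298 K and 1 atm, Grimme's treatment of low modes) is used instead of electronic energy. The same saddle point carries an 18.9 kcal/mol barrier, in free energy, above the isolated molecules.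

The other zero in the calculation is the minimum that the two partners form together. The step then has an 18.9 kcal/mol barrier, in electronic energy, above the two partners' complex. The electronic barrier is 16.1 kcal/mol higher from the two partners' complex than from the separate molecules. The saddle point also carries an 18.8 kcal/mol barrier, in free energy, above the partners' complex.

Where does the step lead? It has a reaction energy of 4.6 kcal/mol, in electronic energy, from start to end of the path (a count that starts at the reactant complex). The potential approximates ωB97M-V/def2-TZVPD. A correction fitted to DFT on similar steps lowered the energy of the saddle point by three tenths of a kcal/mol. Zero-point energy is not part of the electronic energies, while a hydrogen moves in this step.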